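Each ring carbon next to the oxygen of the furan `C[c:2]1o[c:6](C)[cH:1][cH:7]1` carries a methyl group: these are C2 and C6, while C7 and C1, the carbons between them, each carry a hydrogen. C2 is joined to C7, C7 to C1 and C1 to C6, so the four carbons form one chain closed through the ring oxygen. The aldehyde `COCC[CH:4]=[O:8]` brings its carbonyl group: C4 bears one hydrogen and a methoxyethyl chain, and O8 is doubly bonded to C4 and carries nothing else. The ether oxygen of that chain stands two carbons away from C4 and takes no part in the bonds that change. Neither methyl group is among the changing bonds, yet each sits directly on a carbon that receives a new partner.

The two molecules meet as `C[c:2]1o[c:6](C)[cH:1][cH:7]1.COCC[CH:4]=[O:8]>>COCC[C@@H:4]1[C@:2]2(C)O[C@@:6](C)([CH:1]=[CH:7]2)[O:8]1`. Two bonds form, C2-C4 and C6-O8. C4-O8 drops to a single bond. C7-C1 rises to a double bond, and C2-C7 and C1-C6 drop to single bonds. At the transition state the reacting atoms form a ring of six atoms: C2, C7, C1, C6, O8 and C4. In the product C2 bears its methyl group, the ring oxygen, C7 and C4, and C6 bears its methyl group, the ring oxygen, C1 and O8. C4 keeps its hydrogen and its chain.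

Both paths make these same bonds, and they go by two names. The exo path ends in `COCC[C@H:4]1[O:8][C@:6]2(C)[CH:1]=[CH:7][C@@:2]1(C)O2` and the endo path in `COCC[C@H:4]1[O:8][C@@:6]2(C)[CH:1]=[CH:7][C@:2]1(C)O2`. These two products have the same connections and differ in the arrangement at C2 and C6 relative to C4.

The forecaster reasoned that the aldehyde carried no unsaturated group to reward the endo placement. It reasoned that the methyl group on C2 would get in the way of the chain on C4 in the endo arrangement. The forecaster expected that the exo path would have the lower barrier.

The level is ωB97M-V/def2-TZVP//B3LYP-D3(BJ)/def2-SVP in the gas phase, the energies are given in electronic energy and a barrier is counted from the separated molecules, unless something else is named. For the two barriers, the blind forecast that the exo path would have the lower barrier does not hold: the barrier in electronic energy above the separated molecules at ωB97M-V/def2-TZVP//B3LYP-D3(BJ)/def2-SVP in the gas phase on the endo path, 22.8 kcal/mol, and that on the exo path, 23.8 kcal/mol, are about the same. As a gap, the barrier in electronic energy above the separated molecules at ωB97M-V/def2-TZVP//B3LYP-D3(BJ)/def2-SVP in the gas phase of the exo path and that of the endo path lie 0.9 kcal/mol apart, which counts as about the same. The endo path and the exo path lie too close to name a winner.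

The next question concerns the saddle points themselves. Charges are IAO charges and bond orders are Wiberg bond orders in the IAO basis, at B3LYP-D3(BJ)/def2-SVP. Along the reaction coordinate, the transition state is central in both paths. How do the two new bonds compare on each path? C2-C4 is further along than C6-O8 at the exo transition state, and C2-C4 is further along than C6-O8 at the endo transition state. What of the two saddle points in detail? The two paths are about the same in the share of its change in bond order that C2-C4 has made, the share of its change in bond order that C6-O8 has made, the charge on C2, the charge on C6, the charge on C4 and the charge on O8, all at the transition state.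

Turning from the saddle points to the two products, the reaction energy in electronic energy between the separate, relaxed molecules of the two sides at ωB97M-V/def2-TZVP//B3LYP-D3(BJ)/def2-SVP in the gas phase on the endo path, -1.6 kcal/mol, and that on the exo path, -2.0 kcal/mol, are about the same. A second pair of barriers comes from the method used for the geometries: the barrier in electronic energy above the separated molecules at B3LYP-D3(BJ)/def2-SVP in the gas phase on the endo path, 21.9 kcal/mol, and that on the exo path, 22.6 kcal/mol, are about the same.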